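`CC(=O)[CH:9]=[N+:6]=[N-:8].CCOC(=O)C[C:7]#[CH:5]>>CCOC(=O)C[C:7]1=[CH:5][N:8]=[N:6][C@H:9]1C(C)=O`

`C[CH:9]=[N+:6]=[N-:8].CCOC(=O)C[C:7]#[CH:5]>>CCOC(=O)C[C:7]1=[CH:5][N:8]=[N:6][C@@H:9]1C`

Read from left to right, both reactions drawn here are of one class: each is a 1,3-dipolar cycloaddition of a diazo compound to an alkyne.

Both reactions share one alkyne partner: its triple bond joins C5, which carries hydrogen, to C7, which carries a methylene group leading to an ethyl ester. Both also share the diazo unit, in which C9 is doubly bonded to N6, N6 carries the formal positive charge, and N8 at the end of the chain carries the formal negative one. In the acetyl member the diazo compound is diazoacetone, and in the methyl member it is diazoethane. The bond changes are the same in the two: two bonds form, C9-C7 and N8-C5, and neither is present in the reactants. C9-N6 drops to a single bond and C7-C5 drops to a double bond, and no pair of bonded atoms comes apart. The one group that is changed sits directly on C9, an atom that gains a bond: an acetyl group in the acetyl member, a methyl group in the methyl member. Each product is a ring of five atoms, C9, N6, N8, C5 and C7, with one carbon-carbon and one nitrogen-nitrogen double bond. C9 is the one saturated ring carbon, and C7 keeps the ester side chain.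

No structure is optimised anew in the solvent model: the geometries are the gas-phase ones; a barrier means, for both members, the height above the separated molecules; gaps of 1.0 kcal/mol or less are left uncalled; the numbers compared are electronic energies at B3LYP-D3(BJ)/def2-SVP.

In the gas phase one finds a barrier of 10.9 kcal/mol for the acetyl member and of 10.9 kcal/mol for the methyl member; to the tenth there is no gap: too close to call.

In a conductor-like polarizable continuum model of acetonitrile, the acetyl member has a barrier of 16.0 kcal/mol and the methyl member one of 13.6 kcal/mol, a gap of 2.4 kcal/mol with the methyl member as the lower.

The acetyl member's barrier moves by +5.1 kcal/mol from the gas phase to the conductor-like model of acetonitrile, the methyl member's by +2.7 kcal/mol; with its sign, as the methyl member's barrier less the acetyl member's, the gap reads 0.0 kcal/mol and then -2.4 kcal/mol: a move of 2.4 kcal/mol.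

For the 326 pairs counted in this class, which 312 reactions make up, 1.5 kcal/mol is the median size of a barrier's move and 0.6 kcal/mol that of a gap's; eight of ten gaps move by 1.4 kcal/mol or less; the order that is called in the gas phase, in 225 pairs, stands in the conductor-like model of acetonitrile in 203, is turned round in 1 and is too close to call in 21; the count takes in this pair too.

If a further pair of this class is in question, the gap in the gas phase carries over to the conductor-like model of acetonitrile as it is, within 1.4 kcal/mol in eight cases of ten; against a gap's 0.6 kcal/mol, a barrier's own median move is 1.5 kcal/mol: twice as much or more; what is counted is what the change of medium does to a pair's gap, not the error of the continuum model.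

This pair's own move of the gap, 2.4 kcal/mol, lies beyond the 1.4 kcal/mol that covers eight cases of ten; and an order that cannot be called in the gas phase is called in the conductor-like model of acetonitrile: the lower barrier is the methyl member's.

How often such an estimate holds was counted on some computed cases of the class; for further cases it may hold less often.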